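Which bonds must be made and broken, named by their atom labels, in `C[C:8](Cl)=[C:4]=O.CC(C)[CH:6]=[C:5]=O>>CC(C)[C@H:6]1[C:4](=O)[C@@:8](C)(Cl)[C:5]1=O`, and what stands at each reacting atom? The step drawn here, read from left to right, is a [2+2] cycloaddition of two ketenes to a cyclobutane-1,3-dione. C8-C5 forms, joining the outer ketene carbon C8 of one molecule to the central ketene carbon C5 of the other. C4-C6 forms, joining the central ketene carbon C4 to the outer ketene carbon C6. C8-C4 drops to a single bond, and C6-C5 drops to a single bond; no bond between the reacting atoms breaks outright. In `C[C:8](Cl)=[C:4]=O`, C8 bears a methyl group and a chlorine atom. In `CC(C)[CH:6]=[C:5]=O`, C6 bears a hydrogen atom and an isopropyl group. Each ketene supplies two adjacent atoms of the four-membered ring of `CC(C)[C@H:6]1[C:4](=O)[C@@:8](C)(Cl)[C:5]1=O`, whose atoms run C6, C4, C8, C5. C4 and C5 are the two ketone carbons of that ring, and each lies between C6 and C8. The product is drawn with a defined configuration at both C6 and C8. No structure was relaxed in a solvent model: each such model acts on the gas-phase geometries as they are; the barriers told here are electronic energies, all at B3LYP-D3(BJ)/def2-SVP; a barrier is counted from the separated molecules. This step's barrier stands at 14.9 kcal/mol in the gas phase and at 12.2 kcal/mol in a conductor-like polarizable continuum model of acetonitrile; that makes a shift of -2.7 kcal/mol. Across the 45 steps counted in this class, a median shift of -4.7 kcal/mol is found, and a span of -6.5 kcal/mol to -3.3 kcal/mol for eight of ten; this step, itself counted, lies above that span. Turning to a further step of this class, its barrier in the gas phase less 4.7 kcal/mol stands for the one in the conductor-like model of acetonitrile; the margin on that is 1.8 kcal/mol, the farthest that the span runs from its median; no error of a continuum model is in that margin, only the spread of the shift. On the present step 14.9 kcal/mol less 4.7 kcal/mol comes out at 10.2 kcal/mol, while the conductor-like model of acetonitrile gives 12.2 kcal/mol, and that leaves 2.0 kcal/mol, outside the margin; the barrier in the gas phase, left as it is, lies 2.7 kcal/mol from the value computed in the conductor-like model of acetonitrile.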